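What sits on the reacting atoms of `CO[C@@H:9]1[CH:1]=[CH:6][C@H:8]1[Si](C)(C)C>>CO/[CH:9]=[CH:1]/[CH:6]=[CH:8]/[Si](C)(C)C`? C9 carries a methoxy group, C8 carries a trimethylsilyl group, and C1 and C6 each carry one hydrogen. The ring of the reactant has four carbons. As drawn, C9-C8 breaks. C9-C1 and C6-C8 rise to double bonds, and C1-C6 drops to a single bond.

The step drawn here, read from left to right, is an electrocyclic ring opening of a cyclobutene.

What would the two groups do to the breaking bond? The forecaster reasoned that the oxygen on C9 should favour the breaking of the bond and turn outward. The forecaster reasoned that the large silyl group should turn outward too and add some stabilisation through its polarizable bond to carbon, but was probably mistaken to treat the outward turn as that group's own preference, which for silyl in such ring openings is usually inward. On that premise, it expected no conflict between the two preferences. The forecaster concluded that the barrier should lie below that of the unsubstituted ring.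

And what of the energy at the far end? The forecaster reasoned that the opening of the four-membered ring should release energy, and that trading a sigma bond for a pi bond should pay part of it back. It expected further gain from conjugation across the diene, so the step should release somewhat more than the parent ring opening.

Before any number can be weighed, the setting has to be fixed. The setting, unless another is named: electronic energy, ωB97M-V/def2-TZVP//B3LYP-D3(BJ)/def2-SVP, the gas phase, with a barrier measured from the reactant at its lowest located minimum. How high is the climb, then? The calculation finds a barrier of 27.2 kcal/mol in electronic energy above the reactant at its lowest located minimum at ωB97M-V/def2-TZVP//B3LYP-D3(BJ)/def2-SVP in the gas phase. The blind forecast of 24.0 kcal/mol for the barrier in electronic energy above the reactant at its lowest located minimum at ωB97M-V/def2-TZVP//B3LYP-D3(BJ)/def2-SVP in the gas phase proved 3.2 kcal/mol too low.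

Is that figure tied to one method? One set of structures, the saddle point and the minima on both sides as optimised at B3LYP-D3(BJ)/def2-SVP, gives a barrier in electronic energy above the reactant at its lowest located minimum in the gas phase of 23.3 kcal/mol at B3LYP-D3(BJ)/def2-SVP, 23.1 kcal/mol at B3LYP-D3(BJ)/6-31G(d), 28.8 kcal/mol at ωB97X-D/def2-SVP, 27.7 kcal/mol at ωB97X-D/def2-TZVP and 27.2 kcal/mol at ωB97M-V/def2-TZVP. How far does each method stand from the level of the geometries themselves? Begin with the same functional on its other basis: set against B3LYP-D3(BJ)/def2-SVP, B3LYP-D3(BJ)/6-31G(d)//B3LYP-D3(BJ)/def2-SVP moves the barrier, counted from the reactant at its lowest located minimum, by 0.2 kcal/mol: the two values count as about the same; both barriers are in electronic energy in the gas phase. Then comes the other functional: set against B3LYP-D3(BJ)/def2-SVP, ωB97X-D/def2-SVP//B3LYP-D3(BJ)/def2-SVP raises the barrier, counted from the reactant at its lowest located minimum, by 5.5 kcal/mol; both barriers are in electronic energy in the gas phase. With its second basis, the comparison continues: set against B3LYP-D3(BJ)/def2-SVP, ωB97X-D/def2-TZVP//B3LYP-D3(BJ)/def2-SVP raises the barrier, counted from the reactant at its lowest located minimum, by 4.4 kcal/mol; both barriers are in electronic energy in the gas phase.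

What, finally, does a surrounding medium do to the barrier? The barrier, counted from the reactant at its lowest located minimum, moves by 0.5 kcal/mol on the way from the gas phase into a conductor-like polarizable continuum model of acetonitrile, at B3LYP-D3(BJ)/def2-SVP, in electronic energy: the two values count as about the same; the barrier, counted from the reactant at its lowest located minimum, moves by 0.3 kcal/mol on the way from the gas phase into the SMD (solvation model based on density) continuum model of acetonitrile, at B3LYP-D3(BJ)/def2-SVP, in electronic energy: the two values count as about the same. Next comes the other solvent: the barrier, counted from the reactant at its lowest located minimum, moves by 0.2 kcal/mol on the way from the gas phase into a conductor-like polarizable continuum model of toluene, at B3LYP-D3(BJ)/def2-SVP, in electronic energy: the two values count as about the same; the barrier, counted from the reactant at its lowest located minimum, moves by 0.2 kcal/mol on the way from the gas phase into the SMD (solvation model based on density) continuum model of toluene, at B3LYP-D3(BJ)/def2-SVP, in electronic energy: the two values count as about the same.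

Where does the step lead? The path ends at a reaction energy of -12.7 kcal/mol in electronic energy between the minima at the two ends of the path at ωB97M-V/def2-TZVP//B3LYP-D3(BJ)/def2-SVP in the gas phase. Reactant and product also show a reaction energy of -14.7 kcal/mol in electronic energy between the reactant and the product, each at its lowest located minimum at ωB97M-V/def2-TZVP//B3LYP-D3(BJ)/def2-SVP in the gas phase. The comparison includes a reaction energy of -16.9 kcal/mol in electronic energy between the minima at the two ends of the path at B3LYP-D3(BJ)/def2-SVP in the gas phase. The blind forecast of -13.0 kcal/mol for the reaction energy in electronic energy between the reactant and the product, each at its lowest located minimum at ωB97M-V/def2-TZVP//B3LYP-D3(BJ)/def2-SVP in the gas phase proved 1.7 kcal/mol too high, which counts as a hit.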